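Let us put the step on the board: `C[C:4](C)([CH3:1])[O:7][C:9](N1c2c(CCC)nn(c2C(=O)NC21CCCCC2)C)=[O:6]>>C1CCCCC21NC(=O)c1c(c(CCC)nn1C)N2[C:9]([OH:6])=[O:7].C[C:4](=[CH2:1])C`. C9 carries three groups: the double-bonded O6, the single-bonded O7 and a ring nitrogen. O7 joins C9 to C4, and C4 carries two methyl groups plus C1, a third methyl carbon that bears H1. The nitrogen on C9 is bonded to a five-membered ring with two adjacent nitrogens and to the spiro carbon of a cyclohexane ring.

As drawn, the step is a loss of isobutene from a tert-butyl carbamate.

Which bonds change? O6-H1 forms, while O7-C4 and C1-H1 break. In the drawing, C9-O6 turns into a single bond, and C9-O7 and C4-C1 each rise to a double bond.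

What should we expect from these structures? The forecaster pictured a polarised transition state, with a cation-like fragment around C4 over an incipient carbamate anion. The tertiary centre C4 should stabilise that charge separation. The forecaster reasoned that the nitrogen on C9 would help a little by donating into the carbonyl. It also reasoned that the electron-poor ring would draw part of that lone pair away. In the gas phase the ion pair would lack stabilisation, and the forecaster expected the electronic barrier to reflect that. The methyl group of the cation-like fragment should be acidic, and O6 should be strongly basic. So the forecaster expected H1 in flight, with the transfer advanced but incomplete and H1 close to the centre between C1 and O6.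

Now we turn to the saddle point. The optimised structure has 1.38 Å for O6-H1 and 2.18 Å for O7-C4 and 1.27 Å for C1-H1 in the transition structure. For comparison, we set beside it O7-C4 at 1.46 Å at the path's start and C1-H1 at 1.09 Å at the reactant end of the path, along with O6-H1 measuring 0.98 Å at the product end of the path.

Turning to the oxygen side of H1, the blind guess of 1.33 Å for O6-H1 in the transition state turned out 0.05 Å too short. The guess of 1.28 Å for C1-H1 proved 0.01 Å too long.

GFN2-xTB yielded the bond orders, of Wiberg's kind. For the hydrogen, we read a bond order of 0.30 for O6-H1 at the saddle point and a bond order of 0.53 for C1-H1. The carbon-oxygen bond to C4 shows a bond order of 0.20 for O7-C4. At C9 we find a bond order of 1.34 for C9-O6 and a bond order of 1.45 for C9-O7, and between C4 and C1 we find a bond order of 1.37 for C4-C1.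

How high does the barrier lie?

The neural network potential OrbMol v2 gave energies and geometries. The potential approximates ωB97M-V/def2-TZVPD. A small network taught on like steps at the potential's target DFT level adjusted the electronic energies and left the geometries unchanged.

Counting starts at the reactant-side minimum, with gas-phase electronic energy. The calculation puts this step at a barrier of 42.3 kcal/mol. The blind guess of 37.0 kcal/mol for the barrier came out 5.3 kcal/mol too low. As for the energy of the whole step, we write down an energy change of 14.0 kcal/mol, between the minima at either end, where the products lie together as one complex. One starting conformer stands behind the barrier. The electronic energies contain no zero-point energy, and a hydrogen moves in this step.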